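Take the reaction as drawn, and look with me at the groups on and next to its reacting atoms: `[CH3:3][OH:6].COC(C[C:9](C)=[O:5])OC>>[CH2:3]=[O:6].COC(C[C@@H:9](C)[OH:5])OC`. The step drawn here, read from left to right, is an uncatalysed transfer of two hydrogens from an alcohol to a carbonyl group.

What are the two molecules? On the left you have methanol, `[CH3:3][OH:6]`, and a ketone, `COC(C[C:9](C)=[O:5])OC`. In methanol, C3 carries three hydrogens and the hydroxyl oxygen O6, and O6 carries H6. H3 is one of the three hydrogens on C3. In the ketone, the carbonyl carbon is C9, double-bonded to O5. What sits next to C9? On one side you find a methyl group. On the other you find a methylene group, which leads on to an acetal carbon bearing two methoxy groups and one hydrogen. Neither methoxy group is bonded to C9, and no bond of the acetal end is among those that change.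

Which bonds change, then? You can read them off the labels. Two bonds break: H3-C3, on the carbon of methanol, and O6-H6, on its oxygen. Two bonds form: H3-C9 and H6-O5. Two further bonds change their order: C3-O6 rises to a double bond, and C9-O5 drops to a single bond.

And what stands on the right? You have formaldehyde, `[CH2:3]=[O:6]`, with two hydrogens on C3, and the secondary alcohol `COC(C[C@@H:9](C)[OH:5])OC`. C9 now bears the former H3 and a hydroxyl group beside its methyl and methylene groups, and it is a stereocentre, drawn with one configuration.

Gas phase, electronic energies, barriers from the separated molecules; the geometries come from B3LYP-D3(BJ)/def2-SVP. Between B3LYP/def2-SVP and B3LYP-D3(BJ)/def2-SVP this step's barrier moves by -5.5 kcal/mol: from 27.0 kcal/mol to 21.5 kcal/mol. Among the 51 steps of its class computed alike the median move is -5.2 kcal/mol; between -6.9 kcal/mol and -4.1 kcal/mol lie eight of ten: this step lies inside that span. The barrier at B3LYP/def2-SVP with the class's median added came within 1.7 kcal/mol of the barrier at B3LYP-D3(BJ)/def2-SVP in eight of ten or more of these steps: allow for as much on a next step of the class. This step's own sum, 21.8 kcal/mol, misses its barrier at B3LYP-D3(BJ)/def2-SVP by 0.3 kcal/mol: within the allowance; without the median added the miss is 5.5 kcal/mol; this step is one of the 51 steps counted. This step's barrier is better taken from ωB97M-V/def2-TZVP, which on the same geometries gives 31.6 kcal/mol.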